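`Cc1ccc(O)c(/C=N/[O:5][C@@H:7]2[O:4][C@H:3]([CH2:1]O)[C@@H:10]([OH:9])[C@H:2]([OH:11])[C@@H:8]2[OH:6])c1`

A hydroxymethyl group on C3, hydroxyl groups on C8, C2 and C10, and an oxime ether oxygen, O5, on C7 surround the ring of this sugar derivative: `Cc1ccc(O)c(/C=N/[O:5][C@@H:7]2[O:4][C@H:3]([CH2:1]O)[C@@H:10]([OH:9])[C@H:2]([OH:11])[C@@H:8]2[OH:6])c1`. The ring holds C7, C8, C2, C10, C3 and the ring oxygen O4. C7 carries both O4 and O5, which makes it the acetal carbon. Beyond O5 the chain continues through a nitrogen to the imine carbon, and that carbon joins a benzene ring bearing a hydroxyl group beside the attachment and a methyl group opposite that hydroxyl. This aromatic part lies outside the moving atoms and hangs from C7 as an arm. The motion is a tetrahydropyran ring leaving its chair. Every bond stays intact throughout, and the motion consists of turns about C7-C8, C8-C2, C2-C10, C10-C3, C3-O4 and O4-C7. A neural network potential named OrbMol v2 provided energies and structures.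

The drawing leaves several matters open. Which ring substituents point axial and which equatorial at the start? Is the starting chair the lower of the pair? Which shape does the ring reach at the end of the step, and how does its puckering change on the way? What does the passage cost in energy?

O5 on C7 is equatorial, O6 on C8 is axial, O11 on C2 is equatorial, O9 on C10 is equatorial and C1 on C3 is equatorial in the starting chair. In this arrangement the arm on C7 and the hydroxymethyl group on C3 flank O4, while O6 sits on the carbon beside C7. Whether this chair is the lower of the two was not computed. Each substituent stays attached to its ring carbon during the motion. The two minima are a chair and a boat-like form. The ring's puckering amplitude goes from 0.57 Å in the chair to 0.52 Å in the transition state and to 0.69 Å in the boat-like form.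

The energies follow the same path. Numbers mean gas-phase electronic energy, counted from the starting minimum, unless said otherwise. The path begins with a climb of 7.3 kcal/mol in electronic energy to the saddle point, and the same passage carries 7.8 kcal/mol as the free energy of activation at 298 K (Grimme's treatment of low modes). The barrier is that of one starting conformer. The step ends 3.9 kcal/mol above its start in electronic energy. The potential stands in for ωB97M-V with def2-TZVPD. The free energy of the step at 298 K comes to 4.7 kcal/mol. The boat-like form sits behind a return barrier of 3.4 kcal/mol in electronic energy. The step ends short of the inverted chair, which was not computed.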